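A: Start from what is drawn. The open chain is `C/[CH:8]=[C:2](N)\[CH:5]=[C:3](/N)O`. C8 bears a methyl group and a hydrogen. C2 bears an amino group. C5 bears only a hydrogen. C3 bears an amino group and a hydroxy group.

B: And the ring?

A: It is `C[CH:8]1[C:3](N)(O)[CH:5]=[C:2]1N`. C3-C8 forms, so a ring of four atoms closes. C3-C5 drops to a single bond. C2-C5 rises to a double bond. C2-C8 drops to a single bond. In the ring C3 is saturated and still holds both of its groups.

B: What would somebody expect who had only these drawings?

A: The forecaster reasoned that the lone pairs on C3 stabilise the open chain and that this would be lost once C3 is saturated. It reasoned that the small ring should cost energy as well, so the closure was expected to be uphill. The forecaster argued that the barrier should exceed that cost by the price of twisting the chain ends and making the new bond. It thought that the groups on C3 would shift the guess somewhat downward.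

B: And the place of the transition state?

A: The forecaster reasoned that an uphill step should have a saddle point like the ring, so a late one was expected. It pictured a smooth climb to a single maximum, so one stage was guessed.

B: Then walk the path. State the conventions before any number.

A: On the energies, unless something else is named, an energy here is an electronic energy at B3LYP-D3(BJ)/def2-SVP in the gas phase, and a barrier is counted from the minimum at the reactant end of the path. On the bonds, by bond order is meant the Wiberg bond order in the IAO basis.

B: Where do the two chain ends stand on the way up?

A: The calculation gives a point there: at 23% of the stretch of the path in which the bonds change the electronic energy at B3LYP-D3(BJ)/def2-SVP in the gas phase is 36.3 kcal/mol above the minimum at the reactant end of the path, with C3-C8 at 2.48 Å (bond order 0.20).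

B: Next I would look for the top.

A: According to the calculation, the transition state lies at 45% of the stretch of the path in which the bonds change. For the new bond itself, C3-C8 reaches half of its change at 51% of that stretch.

B: How high is the top?

A: The calculation gives a barrier of 40.0 kcal/mol in electronic energy above the minimum at the reactant end of the path at B3LYP-D3(BJ)/def2-SVP in the gas phase. On the same geometries the second method gives a barrier of 42.2 kcal/mol in electronic energy above the minimum at the reactant end of the path at ωB97M-V/def2-TZVP//B3LYP-D3(BJ)/def2-SVP in the gas phase.

B: Now the far side. What does the new bond look like near the end of the stretch?

A: The calculation has a point there too: at 97% of the stretch of the path in which the bonds change the electronic energy at B3LYP-D3(BJ)/def2-SVP in the gas phase is 22.1 kcal/mol above the minimum at the reactant end of the path, with C3-C8 at 1.73 Å (bond order 0.83).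

B: Then the guesses, one at a time. The height?

A: On the height, the blind forecast of 38.0 kcal/mol for the barrier in electronic energy above the minimum at the reactant end of the path at B3LYP-D3(BJ)/def2-SVP in the gas phase came out 2.0 kcal/mol too low, which counts as a hit.

B: The position?

A: On the position, the blind forecast that the transition state would be late does not hold: judged by how far the bond changes have come, the transition state is central.

B: And the shape of the profile?

A: On the shape, the forecast that the path would run in one stage holds: the path runs in one stage.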